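In `C[C:1](C)=[C:5](O)/[CH:2]=[C:9](\C)O>>C[C:1]1(C)[C:5](O)=[CH:2][C@:9]1(C)O`, C1 on the left carries two methyl groups and stands in a double bond to C5. C5 bears a hydroxyl group and is joined to C2, which carries a single hydrogen. C2 stands in a double bond to C9, and C9 bears a methyl group and a hydroxyl group.

What has to change? On the right, C1 and C9, the two ends of that chain of carbons, are joined, so a ring closes and C9-C1 is the new bond. C5-C1 drops to a single bond, C5-C2 rises to a double bond, and C9-C2 drops to a single bond. At the saddle point the reacting atoms form a ring of four atoms.

Where was that saddle point found? It and the minima on both sides were optimised at B3LYP-D3(BJ)/def2-SVP, in the gas phase. Every other level here is a single point on those structures. That leaves three questions. How high is the barrier at each level? What is the reaction energy at each? How far does each of the other levels stand from the geometry's own level?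

For what follows, energies are given in electronic energy at B3LYP-D3(BJ)/def2-SVP in the gas phase, unless something else is named, and a barrier is counted from the minimum at the reactant end of the path. To close the ring, the calculation finds a 36.6 kcal/mol barrier in electronic energy above the minimum at the reactant end of the path at B3LYP-D3(BJ)/def2-SVP in the gas phase. The next level keeps the functional and the basis set and takes away the dispersion term. The single point there gives a 38.0 kcal/mol barrier in electronic energy above the minimum at the reactant end of the path at B3LYP/def2-SVP//B3LYP-D3(BJ)/def2-SVP in the gas phase. The level after that differs in both functional and basis set. Its single point gives a 39.9 kcal/mol barrier in electronic energy above the minimum at the reactant end of the path at M06-2X/def2-TZVP//B3LYP-D3(BJ)/def2-SVP in the gas phase.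

Now the reaction energies, taken in the same order of levels. For the closed ring on the right against the open chain on the left, the calculation has an 11.4 kcal/mol reaction energy in electronic energy between the minima at the two ends of the path at B3LYP-D3(BJ)/def2-SVP in the gas phase. Next comes a 12.4 kcal/mol reaction energy in electronic energy between the minima at the two ends of the path at B3LYP/def2-SVP//B3LYP-D3(BJ)/def2-SVP in the gas phase. The remaining single point yields a 9.9 kcal/mol reaction energy in electronic energy between the minima at the two ends of the path at M06-2X/def2-TZVP//B3LYP-D3(BJ)/def2-SVP in the gas phase.

That settles the heights, and the distance between the levels is still open. How large is each shift in the barrier? Taking the dispersion term to begin with, at B3LYP-D3(BJ)/def2-SVP, in electronic energy, the D3(BJ) dispersion term lowers the barrier, counted from the minimum at the reactant end of the path, by 1.4 kcal/mol. For the remaining single point, going from B3LYP-D3(BJ)/def2-SVP to M06-2X/def2-TZVP//B3LYP-D3(BJ)/def2-SVP, in electronic energy in the gas phase, raises the barrier, counted from the minimum at the reactant end of the path, by 3.3 kcal/mol.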